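Which bonds have to be made and which broken, by atom label, comes straight off the drawing: `C[C:6]1=[CH:3][CH2:11][CH:9]=[C:4](c2cccc(C#N)c2)[CH2:7]1>>C[c:6]1[cH:3][cH:11][cH:9][c:4](-c2cccc(C#N)c2)[cH:7]1.[H][H]`. The step drawn here, read from left to right, is a loss of dihydrogen from a cyclohexa-1,4-diene to an arene. One bond forms, H11-H7, the bond of dihydrogen, and two break, H11-C11 and C7-H7. Worth keeping in mind: the two hydrogens of that new bond start on different carbons, H11 on C11 and H7 on C7. Both are methylene carbons of the six-membered ring of the diene, and they stand opposite each other in it, with C3 and C6 on one path between them and C9 and C4 on the other. Each carries two hydrogens in the diene and one in the arene. The double bonds of the diene are C3-C6 and C4-C9. C3 and C9 each carry one hydrogen and are the direct neighbours of C11. C6 carries the methyl group. C4 carries the aryl substituent, a benzene ring with a cyano group meta to its link to C4. C6 and C4 are the direct neighbours of C7, and the methyl and aryl groups end up meta to each other on the new arene ring. Between diene and arene, C11-C3, C11-C9, C6-C7 and C7-C4, all drawn single in the diene, gain double-bond character. C3-C6 and C4-C9 become ring bonds of the arene. As its zero a barrier has the reactant at its lowest located minimum; barriers are told in electronic energy, at B3LYP-D3(BJ)/def2-SVP; the structures are the gas-phase ones throughout, and a solvent model is laid on them in single-point calculations. This step's barrier stands at 46.3 kcal/mol in a conductor-like polarizable continuum model of acetonitrile and at 46.6 kcal/mol in the SMD (solvation model based on density) continuum model of acetonitrile, and the shift is +0.3 kcal/mol. Among the steps counted for the class, 117 in all, the shift of the barrier has +0.3 kcal/mol as its median and +0.2 kcal/mol to +0.3 kcal/mol as the span of eight in ten; this step belongs to those counted and lies at the upper edge of that span. With a further step of the class in view, add 0.3 kcal/mol to its barrier in the conductor-like model of acetonitrile to estimate the one in the SMD model of acetonitrile, plus or minus 0.1 kcal/mol, the farthest that the span runs from its median; the margin takes up the spread of the shift: how near a continuum model comes to a real solvent is another matter. For the step at hand, 46.3 kcal/mol plus 0.3 kcal/mol gives 46.6 kcal/mol, the very value computed in the SMD model of acetonitrile, to the tenth; the barrier in the conductor-like model of acetonitrile, left as it is, lies 0.3 kcal/mol from the value computed in the SMD model of acetonitrile.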